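Here is the reaction: `C1(C(=O)N(C(N1CCCC[C:1]#[CH:6])=O)c1ccc(C#N)c(c1)C(F)(F)F)(C)C.C1C(CCCC1)[N:9]=[N+:4]=[N-:3]>>[cH:6]1[n:3][n:4][n:9](C2CCCCC2)[c:1]1CCCCN1C(=O)N(c2cc(c(cc2)C#N)C(F)(F)F)C(C1(C)C)=O`. How high is its barrier, and how long are the two new bonds at the transition state?

The first thing the forecaster thought was that both new bonds would form in one uncatalysed thermal step. This is a cycloaddition of an azide to a terminal alkyne that gives the 1,5-triazole.

Let us read the drawing carefully before we go on. In the substrate, C1 and C6 are joined by a triple bond. C1 carries the chain and C6 carries a hydrogen. In the cyclohexyl azide, N9 carries the ring, N4 stands in the middle and N3 is the terminal nitrogen. The two bonds that form are C6-N3 and C1-N9. In the product, C1 keeps the chain, C6 keeps its hydrogen and N9 keeps the cyclohexyl ring.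

The forecaster was given the drawings, the changing bonds, the method and what was asked, and no number. The forecaster reasoned that four methylene units would separate the hydantoin and the substituted aryl ring from the alkyne. It concluded that these groups would have almost no electronic effect on the reacting atoms. The forecaster judged the alkyne to be a simple alkyl acetylene and the azide a simple secondary alkyl azide. It reasoned that the azide would have to bend strongly and that the alkyne would have to bend away from linearity. The forecaster expected little help from charge transfer. It thought that the cyclohexyl group would come close to the chain on C1, and it judged that this would push the barrier slightly higher.

For the transition state, the forecaster assumed that the two new bonds would be unequal. It reasoned that neither N3 nor C6 would be shielded, so C6-N3 should be further advanced. It expected repulsion between the cyclohexyl ring and the chain to hold C1-N9 back.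

Now we can turn to the calculation. The source of energies and geometries is a neural network potential, OrbMol v2. The potential approximates ωB97M-V/def2-TZVPD. Energies and geometries both include a correction from a small network taught on like steps at the potential's target DFT level. Barriers count from the two partners' complex, as gas-phase electronic energy.

For the step as a whole, the calculation gives a reaction energy that comes to -69.8 kcal/mol between the two end minima. Your first question has its answer in a barrier that comes to 23.5 kcal/mol; the blind guess of 24.0 kcal/mol for the barrier turned out 0.5 kcal/mol too high. The barrier is counted from a single conformer and arrangement of the partners, and a lower one is not ruled out.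

What does the transition state look like? GFN2-xTB supplied the Wiberg bond orders and the charges. The two new bonds appear there as C6-N3 with a bond order of 0.29 in the transition structure and C1-N9 with a bond order of 0.24. The same structure has C6-C1 with a bond order of 2.57, N9-N4 with a bond order of 1.47 and N4-N3 with a bond order of 2.05.

Your second question concerns distances. For reference, the product has C6-N3 at 1.36 Å at the path's end and C1-N9 measuring 1.35 Å at the path's end. The optimised saddle point has C6-N3 measuring 2.12 Å in the transition structure; the forecast of 2.03 Å for C6-N3 proved 0.09 Å too short. The other new bond appears as C1-N9 measuring 2.16 Å in the transition state: the forecast of 2.29 Å for C1-N9 was 0.13 Å too long.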